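`C[C:3](Cl)=[CH2:8].Clc1ccc([C:2](=[O:6])[O:7][OH:10])cc1`

A first glance at the drawing goes to the chlorine that shares C3 with a methyl group: `C[C:3](Cl)=[CH2:8].Clc1ccc([C:2](=[O:6])[O:7][OH:10])cc1>>C[C@@:3]1(Cl)[CH2:8][O:10]1.Clc1ccc([C:2]([OH:6])=[O:7])cc1`. The step drawn here, read from left to right, is an epoxidation of an alkene by a peracid (the Prilezhaev reaction). Partner A is `[CH2:8]=[C:3](C)Cl`, which bears C3 and C8, and partner B is `[O:6]=[C:2]([O:7][OH:10])c1ccc(Cl)cc1`, which bears C2, O6, O7, H10 and O10. What may be read from the drawing alone? C8-O10, C3-O10 and H10-O6 form, O10-H10 and O10-O7 break, C8-C3 and C2-O6 drop to single bonds, and C2-O7 rises to a double bond.

What can somebody with only these structures say about the energy? The forecaster reasoned that the methyl group on C3 would donate weakly. The forecaster reasoned that the chlorine on C3 would withdraw electrons from the double bond and make the oxygen transfer harder. The chlorine on the ring of partner B should make the leaving part slightly better at leaving and offset some of that. The forecaster argued that two molecules assembling an ordered cycle would pay an entropic penalty on top of the electronic barrier. The forecaster guessed a value for the free-energy barrier from these considerations.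

What of the moving hydrogen? The forecaster expected H10 to stay essentially bonded to O10 at the transition state. That bond should be stretched only slightly. The contact from H10 to O6 would be strong but not yet covalent. And where on the way from reactants to products should the saddle point lie? The forecaster concluded that an electron-poor alkene and a moderately stretched oxygen-oxygen bond would put the transition state around the midpoint.

Each of these claims needs a number. Does one saddle point connect the two sides? The optimised structure carries a single imaginary frequency of 458i cm-1, and the path has a single stage.

Where does H10 stand at that point? The path opens with O10-H10 measuring 0.99 Å at the reactant end of the path and arrives at O10-H10 measuring 1.02 Å at the transition state. The forecast of 1.02 Å for O10-H10 is exactly the calculated value and counts as a hit.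

How close has O6 come to H10? The saddle point has H10-O6 measuring 1.62 Å, to be set beside H10-O6 measuring 0.99 Å at the product end of the path. The blind forecast of 1.55 Å for H10-O6 at the transition state is 0.07 Å shorter than the calculated value and counts as a hit.

What has happened meanwhile at the oxygen-oxygen bond? The calculation has O10-O7 measuring 1.42 Å at the reactant end of the path and then O10-O7 measuring 1.85 Å at the transition state. And how does O10 stand toward the two carbons? At this geometry, C3-O10 at the transition state, 2.25 Å, is longer than C8-O10, 1.92 Å.

Lengths from different bonds cannot be compared directly, so the next question needs a common measure: how far has each bond come? Here charges are IAO charges and bond orders are Wiberg bond orders in the IAO basis, at B3LYP-D3(BJ)/def2-SVP. On the carbon side, C8-O10 has covered 45% of the way to its product bond order at the transition state, and C3-O10 has covered 23% of the way to its product bond order. For the oxygen-oxygen bond, O10-O7 has covered 50% of the way to its product bond order. Around the hydrogen, H10-O6 has covered 11% of the way to its product bond order, and O10-H10 has covered 10% of the way to its product bond order. On average the several forming and breaking bonds stand at 28% of their change in bond order. The blind forecast that the transition state would be central does not hold: the saddle point is early.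

Which motions make up the imaginary mode itself? Two entries carry the carbon side: C8-O10 makes up 45% of the stretching of the several forming and breaking bonds in the imaginary mode, and C3-O10 makes up 21% of the stretching of the several forming and breaking bonds in the imaginary mode. On the other side of O10, O10-O7 makes up 32% of the stretching of the several forming and breaking bonds in the imaginary mode. The hydrogen remains to be asked about: H10-O6 makes up 2% of the stretching of the several forming and breaking bonds in the imaginary mode, and O10-H10 makes up 0% of the stretching of the several forming and breaking bonds in the imaginary mode.

Does charge pass between the molecules on the way up? At the saddle point, partner A has given up 0.35 e of charge at the transition state, and partner B has taken up 0.35 e of charge at the transition state. Which pair of frontier orbitals stands closer? The orbital energies answer this: the gap from the HOMO of partner A to the LUMO of partner B at B3LYP-D3(BJ)/def2-SVP, 4.8 eV, is smaller than the gap from the HOMO of partner B to the LUMO of partner A at B3LYP-D3(BJ)/def2-SVP, 7.3 eV.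

What remains is the price of all this. For the energies, unless the sentence names something else, read every energy as free energy (low modes after Grimme, 1 M) at ωB97M-V/def2-TZVP on geometries from B3LYP-D3(BJ)/def2-SVP in the gas phase and every barrier as measured from the separated molecules. Who pays for the reshaping? Between the two molecules, the electronic distortion energy of partner B at B3LYP-D3(BJ)/def2-SVP in the gas phase, 28.5 kcal/mol, is larger than that of partner A, 2.3 kcal/mol. The 2.3 kcal/mol of electronic energy to distort partner A, the 28.5 kcal/mol of electronic energy to distort partner B and the electronic interaction energy of -17.8 kcal/mol between them add up to the barrier of 13.0 kcal/mol in electronic energy above the separated molecules at B3LYP-D3(BJ)/def2-SVP in the gas phase.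

How do the two ends of the step compare? The calculation has a -49.3 kcal/mol reaction energy between the separate, relaxed molecules of the two sides, in free energy (low modes after Grimme, 1 M) at ωB97M-V/def2-TZVP//B3LYP-D3(BJ)/def2-SVP in the gas phase.

How high, then, is the climb in free energy? The answer is a barrier of 35.4 kcal/mol above the separated molecules, in free energy (low modes after Grimme, 1 M) at ωB97M-V/def2-TZVP//B3LYP-D3(BJ)/def2-SVP in the gas phase. The blind forecast of 27.0 kcal/mol for the barrier in free energy (low modes after Grimme, 1 M) above the separated molecules at ωB97M-V/def2-TZVP//B3LYP-D3(BJ)/def2-SVP in the gas phase lies 8.4 kcal/mol under the calculated value.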